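Both reactions start from the same kind of six-membered ring, one that holds a carbonyl carbon and a ring oxygen, and both bring in the same partner, acetylene. Drawn with labels, the phenyl member runs `O=c1o[cH:3][c:2](-c2ccccc2)[cH:6][cH:5]1.[CH:4]#[CH:7]>>O=C1O[C@H:3]2[C:2](c3ccccc3)=[CH:6][C@@H:5]1[CH:4]=[CH:7]2`. Reading the two sides, C4 binds C5 and C7 binds C3, so two bonds form and a bridge of two carbons spans the ring. Inside the ring, C2-C3 and C5-C6 drop to single bonds, and C6-C2 rises to a double bond; in the acetylene, C4-C7 drops from a triple to a double bond. All of this is shared.

One thing is changed: the group on C2. It is phenyl in one member and trifluoromethyl in the other, whose ring is `O=c1[cH:5][cH:6][c:2](C(F)(F)F)[cH:3]o1`. C2 takes on no new bond to acetylene. It stands next to C3, an atom that gains a bond, and C6 lies between it and C5, the other such atom.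

What has to be known? Does the swap touch the barrier at all? If it does, is anything different at the new bond beside the group, or at the one beyond C6? And does the step end in a different place?

The barrier comes first, and an energy needs its terms: barriers are counted from the separated molecules; unless something else is named they are given in electronic energy, in the gas phase, at ωB97M-V/def2-TZVP//B3LYP-D3(BJ)/def2-SVP. For this pair, from the trifluoromethyl member to the phenyl member the barrier in electronic energy above the separated molecules at ωB97M-V/def2-TZVP//B3LYP-D3(BJ)/def2-SVP in the gas phase goes down by 1.2 kcal/mol, from 22.6 kcal/mol to 21.4 kcal/mol.

A sceptic then wants to see the two transition states, one bond at a time. The group stands on C2, beside C3. The bond to question is therefore C3-C7, and then its partner C5-C4. With the trifluoromethyl group on C2, C3-C7 at the transition state of the trifluoromethyl member, 2.16 Å, is shorter than C5-C4, 2.31 Å. With phenyl on C2, C5-C4 at the transition state of the phenyl member, 2.31 Å, is longer than C3-C7, 2.15 Å.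

A distance is only a distance, though. How far has each new bond come in its change? That takes bond orders, and the bond orders are of Wiberg's kind, in the IAO basis, at B3LYP-D3(BJ)/def2-SVP. Setting both structures side by side, the two members are about the same in the C5-C4 distance, the C3-C7 distance, the share of its change in bond order that C5-C4 has made and the share of its change in bond order that C3-C7 has made, all at the transition state.

And where does the saddle point stand on the path from reactants to product? In the optimised structures, the transition state is early in both members.

The end of the path is still open: how far below its starting molecules does each product lie? Here the reaction energy in electronic energy between the separate, relaxed molecules of the two sides at ωB97M-V/def2-TZVP//B3LYP-D3(BJ)/def2-SVP in the gas phase for the trifluoromethyl member, -41.0 kcal/mol, and that for the phenyl member, -41.7 kcal/mol, are about the same.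

One doubt remains: how far does the gap between the barriers hang on the level of theory? The barrier in electronic energy above the separated molecules at B3LYP-D3(BJ)/def2-SVP in the gas phase for the trifluoromethyl member, 18.4 kcal/mol, and that for the phenyl member, 17.6 kcal/mol, are about the same.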